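`CC(=O)c1ccc(-[c:2]2[n:1][s:8][c:7](=O)[o:9]2)s1`

What sits at the reacting atoms? C2 carries a thiophene ring with an acetyl group on it, and C7 carries a doubly bonded oxygen. The ring of C2, N1, S8, C7 and O9 has five members, with S8 between N1 and C7.

Drawn in full, the step is `CC(=O)c1ccc(-[c:2]2[n:1][s:8][c:7](=O)[o:9]2)s1>>CC(=O)c1ccc([C:2]#[N+:1][S-:8])s1.O=[C:7]=[O:9]`. As drawn, from left to right, this step is a loss of carbon dioxide from a 1,3,4-oxathiazol-2-one to a nitrile sulfide. Two ring bonds must break: C2-O9 and S8-C7. C2-N1 is drawn triple on the product side, and C7-O9 is drawn double in carbon dioxide.

What can be reasoned before any calculation? The forecaster judged the ring fairly stable, and it expected the ring to resist opening. The forecaster reasoned that the thiophene on C2 could delocalize the developing dipole, and it expected only a slight lowering of the barrier. The forecaster pictured the nitrile sulfide as a high-energy dipole and carbon dioxide as very stable. It reasoned that the lost ring bonds would be only partly repaid, and it expected an uphill electronic reaction energy. It assumed that entropy would supply much of the real driving force, which an electronic energy should leave uncounted.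

Before any figure can mean something, its terms need fixing: unless the sentence names something else, read every energy as electronic energy at ωB97M-V/def2-TZVP on geometries from B3LYP-D3(BJ)/def2-SVP in the gas phase and every barrier as measured from the reactant at its lowest located minimum. How high, then, is the climb? The calculation arrives at a barrier of 43.9 kcal/mol in electronic energy above the reactant at its lowest located minimum at ωB97M-V/def2-TZVP//B3LYP-D3(BJ)/def2-SVP in the gas phase. The blind forecast of 34.0 kcal/mol for the barrier in electronic energy above the reactant at its lowest located minimum at ωB97M-V/def2-TZVP//B3LYP-D3(BJ)/def2-SVP in the gas phase came out 9.9 kcal/mol too low.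

From where else can the count start? Another zero offers a barrier of 43.3 kcal/mol in electronic energy above the minimum at the reactant end of the path at ωB97M-V/def2-TZVP//B3LYP-D3(BJ)/def2-SVP in the gas phase.

And what if the geometries stay while the method changes? On the geometries optimised at B3LYP-D3(BJ)/def2-SVP, the saddle point's and those of the minima on both sides, the barrier in electronic energy above the reactant at its lowest located minimum in the gas phase comes to 34.9 kcal/mol at B3LYP-D3(BJ)/def2-SVP, 34.8 kcal/mol at B3LYP-D3(BJ)/def2-TZVP, 40.3 kcal/mol at M06-2X/6-311+G(d,p), 43.7 kcal/mol at M06-2X/6-31G(d) and 43.9 kcal/mol at ωB97M-V/def2-TZVP. How far does each value move from the one at the geometry's own level? Going from B3LYP-D3(BJ)/def2-SVP to B3LYP-D3(BJ)/def2-TZVP//B3LYP-D3(BJ)/def2-SVP, in electronic energy in the gas phase, moves the barrier, counted from the reactant at its lowest located minimum, by 0.1 kcal/mol: the two values count as about the same. Likewise, going from B3LYP-D3(BJ)/def2-SVP to M06-2X/6-311+G(d,p)//B3LYP-D3(BJ)/def2-SVP, in electronic energy in the gas phase, raises the barrier, counted from the reactant at its lowest located minimum, by 5.4 kcal/mol. Finally, going from B3LYP-D3(BJ)/def2-SVP to M06-2X/6-31G(d)//B3LYP-D3(BJ)/def2-SVP, in electronic energy in the gas phase, raises the barrier, counted from the reactant at its lowest located minimum, by 8.8 kcal/mol.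

Where does the step lead? The path ends with a reaction energy of 7.6 kcal/mol in electronic energy between the minima at the two ends of the path at B3LYP-D3(BJ)/def2-SVP in the gas phase. Its ends also show a reaction energy of 18.3 kcal/mol in electronic energy between the minima at the two ends of the path at ωB97M-V/def2-TZVP//B3LYP-D3(BJ)/def2-SVP in the gas phase. The products reach a reaction energy of 22.3 kcal/mol in electronic energy between the separate, relaxed molecules of the two sides at ωB97M-V/def2-TZVP//B3LYP-D3(BJ)/def2-SVP in the gas phase. The blind forecast of 9.0 kcal/mol for the reaction energy in electronic energy between the separate, relaxed molecules of the two sides at ωB97M-V/def2-TZVP//B3LYP-D3(BJ)/def2-SVP in the gas phase came out 13.3 kcal/mol too low.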